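`C[C:6]([CH:2]=[CH2:5])=[CH2:7].C/[N:9]=[CH:3]/c1ccncc1`

Let us start with what stays the same in both reactions: the partner `C/[N:9]=[CH:3]/c1ccncc1`, with its double bond C3-N9, and a diene frame of four carbons, C5, C2, C6 and C7. On the board, the methyl reaction as drawn is `C[C:6]([CH:2]=[CH2:5])=[CH2:7].C/[N:9]=[CH:3]/c1ccncc1>>C[C:6]1=[CH:2][CH2:5][C@H:3](c2ccncc2)[N:9](C)[CH2:7]1`. Two bonds form, C5-C3 and C7-N9, so a six-membered ring closes. C3-N9 drops to a single bond, C5-C2 drops to a single bond, C6-C7 drops to a single bond, and C2-C6 rises to a double bond.

What we change is one group on C6: methyl in one member, trifluoromethyl in the other, where the diene is `FC(F)(F)[C:6]([CH:2]=[CH2:5])=[CH2:7]`. C6 makes no new bond of its own. It stands next to C7, a carbon that does gain a bond, and C2 lies between it and C5.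

What does this one swap do to the barrier? And where does it show at the transition state: at C7-N9, beside the group, or at C5-C3, at the other end of the diene?

We take the energies by one convention: the setting, unless another is named: electronic energy, ωB97M-V/def2-TZVP//B3LYP-D3(BJ)/def2-SVP, the gas phase, with a barrier measured from the separated molecules. In the calculation, from the methyl member to the trifluoromethyl member the barrier in electronic energy above the separated molecules at ωB97M-V/def2-TZVP//B3LYP-D3(BJ)/def2-SVP in the gas phase goes down by 6.7 kcal/mol, from 24.0 kcal/mol to 17.3 kcal/mol.

Now we look at each transition state, and for that we need our terms: the bond orders are of Wiberg's kind, in the IAO basis and the charges are IAO charges, at B3LYP-D3(BJ)/def2-SVP. We begin with C7-N9, the bond whose carbon stands next to the group. The two members are about the same in the C7-N9 distance, the charge on C5 and the charge on C7, all at the transition state. Then we go across the diene to C5-C3. C5-C3 at the transition state of the trifluoromethyl member, 2.81 Å, is longer than that bond at the transition state of the methyl member, 2.65 Å.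

Within each member, which of the two new bonds has come further? C7-N9 is further along than C5-C3 at the transition state of the methyl member. Likewise, at the transition state of the trifluoromethyl member, C5-C3 is less advanced than C7-N9. And where on the path do these two structures stand? Here the transition state is early in both members.

Next we read the nitrogen, the atom that receives C7. The charge on N9 at the transition state of the methyl member, -0.19 e, is more negative than that at the transition state of the trifluoromethyl member, -0.16 e.

Where does each step end? The products on the board are `CC1=CC[C@H](c2ccncc2)N(C)C1` and `CN1CC(C(F)(F)F)=CC[C@@H]1c1ccncc1`, each with its six-membered ring. For these two, the reaction energy in electronic energy between the separate, relaxed molecules of the two sides at ωB97M-V/def2-TZVP//B3LYP-D3(BJ)/def2-SVP in the gas phase for the trifluoromethyl member, -34.7 kcal/mol, is lower than that for the methyl member, -33.3 kcal/mol.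

Does the C5-C3 distance at the transition state go along with the barrier here?

In this pair the lower barrier in electronic energy above the separated molecules at ωB97M-V/def2-TZVP//B3LYP-D3(BJ)/def2-SVP in the gas phase goes with the longer C5-C3 distance at the transition state.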